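Frontier orbital energies open the analysis, one set for each molecule of the step `CCC/[CH:3]=[N+:2]1/CCC(=O)[N-:8]1.C[N:7]=[CH2:5]>>CCC[C@@H:3]1[N:2]2CCC(=O)[N:8]2[CH2:5][N:7]1C`. In this step, partner A is `CCC/[CH:3]=[N+:2]1/CCC(=O)[N-:8]1`, which bears N2, C3 and N8, and partner B is `[CH2:5]=[N:7]C`, which bears C5 and N7. The step drawn here, read from left to right, is a 1,3-dipolar cycloaddition of an azomethine imine to an imine. The filled and empty frontier levels of the dipole-bearing molecule are the HOMO of partner A at -5.9 eV at B3LYP-D3(BJ)/def2-SVP and the LUMO of partner A at -1.4 eV at B3LYP-D3(BJ)/def2-SVP. Its imine counterpart brings the HOMO of partner B at -6.9 eV at B3LYP-D3(BJ)/def2-SVP and the LUMO of partner B at -0.3 eV at B3LYP-D3(BJ)/def2-SVP. Two pairings of a filled with an empty orbital connect the molecules, with a gap of 5.5 eV from the HOMO of partner B to the LUMO of partner A at B3LYP-D3(BJ)/def2-SVP and a gap of 5.7 eV from the HOMO of partner A to the LUMO of partner B at B3LYP-D3(BJ)/def2-SVP. Which partner gives electrons once the two approach each other?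

The drawn structures state what has to happen. Partner A carries a five-membered ring with a carbonyl group and two adjacent ring nitrogens, the one formally positive and the other formally negative. In this molecule, C3 bears a propyl group and a double bond to the positive N2, while the negative N8 stands next to the carbonyl carbon. In partner B, the methylene end C5 is doubly bonded to N7, and N7 carries a methyl group. The new bonds are C3-N7 and N8-C5. C3-N2 drops to a single bond, and N7-C5 drops to a single bond. The product holds two five-membered rings that share a nitrogen-nitrogen bond. How long are the forming bonds at the saddle point, how far has each come, and where does that point lie between the two ends?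

The transition state on this path has the exo shape. Its optimised structure has 2.02 Å for C3-N7 and 2.09 Å for N8-C5 at the transition state. The path ends with C3-N7 measuring 1.47 Å at the product end of the path and N8-C5 measuring 1.45 Å. For the electronic description of the saddle point, the charges are IAO charges and the bond orders are of Wiberg's kind, in the IAO basis, at B3LYP-D3(BJ)/def2-SVP. The forming bonds show a C3-N7 bond order of 0.45 at the transition state and an N8-C5 bond order of 0.40. The two drawn double bonds show a C3-N2 bond order of 1.32 and an N7-C5 bond order of 1.49. In terms of progress, C3-N7 has covered 46% of the way to its product bond order, and N8-C5 has covered 41% of the way to its product bond order. Across the pair, the two forming bonds have made 43% of their change in bond order on average, with a synchronicity of 0.94 at the transition state. The question of electron flow now has its answer: partner A has given up 0.04 e of charge at the transition state, and partner B has taken up 0.04 e of charge at the transition state. As for its place on the path, this is a central transition state, and along the path the bonds change in one stage.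

How high is the climb to this saddle point, and where does the step end? For the energies, unless the sentence names something else, read every energy as free energy (low modes after Grimme, 1 atm) at ωB97X-D/def2-TZVP on geometries from B3LYP-D3(BJ)/def2-SVP in the gas phase and every barrier as measured from the separated molecules. The calculation finds a 33.3 kcal/mol barrier in free energy (low modes after Grimme, 1 atm) above the separated molecules at ωB97X-D/def2-TZVP//B3LYP-D3(BJ)/def2-SVP in the gas phase. The step ends with a reaction energy of -12.3 kcal/mol in free energy (low modes after Grimme, 1 atm) between the separate, relaxed molecules of the two sides at ωB97X-D/def2-TZVP//B3LYP-D3(BJ)/def2-SVP in the gas phase.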